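Reading the drawn step first: `c1(C2C(=O)OC3(CCCC3)C=2C(=O)[CH:6]=[CH2:1])c(cc(C)cc1C)C.C1CCC[CH:3]C1>>c1(c(C)cc(cc1C)C)C1=C(C2(OC1=O)CCCC2)C([CH:6][CH2:1][CH:3]1CCCCC1)=O`. C1 is the methylene end of a vinyl group and carries only hydrogens. C6, its neighbour, bears one hydrogen and sits on the ketone carbonyl. That carbonyl carbon hangs on an alkene carbon of a five-membered lactone ring. The other alkene carbon of the ring bears the mesityl group and the lactone carbonyl, and a spiro cyclopentane ring shares the saturated lactone carbon. C3 is the radical carbon of the cyclohexyl radical. C1-C3 forms, C1-C6 becomes a single bond, and in the product the radical centre is on C6. The change drawn is an addition of a carbon radical at the unsubstituted end of an alkene that bears a carbonyl group.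

From these structures the forecaster reasoned that C1 would be open to attack. It expected the mesityl group and the spiro ring to hardly disturb the approach. The forecaster argued that the lactone carbonyl would make the enone a stronger acceptor than a simple vinyl ketone, and that this would favour charge transfer from the cyclohexyl radical. It expected a strongly exothermic step with an early transition state, a long forming bond and little distortion of the alkene. The forecaster assumed that the partners would lose some of their contacts at the transition state, which should add a little to the barrier.

Now the geometry. The saddle point has C1-C3 at 2.45 Å at the transition state and a C1-C6 distance of 1.35 Å at the saddle. On the forming bond, the forecast of 2.31 Å for C1-C3 turned out 0.14 Å too short. For comparison, the reactant side has a C1-C6 separation of 1.33 Å at the path's reactant end. The product side has C1-C3 of length 1.55 Å at the path's product end and a C1-C6 distance of 1.48 Å at the path's product end.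

Energies next. The scale is gas-phase electronic energy, from the complex of both partners. Geometries and energies were computed with OrbMol v2 (a neural network potential). The climb comes out as a barrier of 1.4 kcal/mol. The blind guess of 5.5 kcal/mol for the barrier lay 4.1 kcal/mol too high. For the whole step the calculation finds a reaction energy of -31.3 kcal/mol, from the first minimum to the last. The barrier is counted from one conformer and arrangement of the partners, and a lower one is not ruled out. The potential aims to copy ωB97M-V with def2-TZVPD.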